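`[CH2:5]=[O+:8][O-:6].O=C[C:1](Cl)=[CH2:9]`

Start with the bonds. C5-C9 forms. O6-C1 forms. Those two are the new links between `[CH2:5]=[O+:8][O-:6]` and `O=C[C:1](Cl)=[CH2:9]`. In the drawing, C5-O8 drops to a single bond, and C9-C1 drops to a single bond as well. C5, O8 and O6 make a chain of three atoms with a formal plus on O8 and a formal minus on O6. C9 and C1 are the two alkene carbons; C1 carries the chlorine and the aldehyde group. Chain ends meet alkene ends, so a ring closes. The product `O=C[C@]1(Cl)CCOO1` holds a ring of five atoms with the two oxygens side by side. The saddle point I am looking at is the endo one, with the aldehyde carbonyl group s-trans to the reacting C9-C1 double bond.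

How high is the saddle point? And which number do I mean when I say that? I need a convention before anything else: the level is ωB97M-V/def2-TZVP//B3LYP-D3(BJ)/def2-SVP in the gas phase and the energies are given in electronic energy, unless something else is named; a barrier is counted from the separated molecules.

With that fixed, the saddle point shows a barrier of -5.6 kcal/mol in electronic energy above the separated molecules at ωB97M-V/def2-TZVP//B3LYP-D3(BJ)/def2-SVP in the gas phase. That is the bare figure. Now I change the kind of energy, one move at a time.

Zero-point energy comes next, and I get a barrier of -4.1 kcal/mol in electronic energy with zero-point energy above the separated molecules at ωB97M-V/def2-TZVP//B3LYP-D3(BJ)/def2-SVP in the gas phase.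

One definition before I move on. The enthalpy of activation is the difference in enthalpy between the saddle point and the starting molecules. Here it comes out as a barrier of -4.7 kcal/mol in enthalpy above the separated molecules at ωB97M-V/def2-TZVP//B3LYP-D3(BJ)/def2-SVP in the gas phase. For the size of that move, going from electronic energy to enthalpy at B3LYP-D3(BJ)/def2-SVP in the gas phase moves the barrier, counted from the separated molecules, by 0.9 kcal/mol, which counts as about the same.

Free energy is the next kind. The harmonic treatment yields a barrier of 7.8 kcal/mol in free energy (harmonic, 1 atm) above the separated molecules at ωB97M-V/def2-TZVP//B3LYP-D3(BJ)/def2-SVP in the gas phase. As a shift, going from electronic energy to free energy (harmonic, 1 atm) at B3LYP-D3(BJ)/def2-SVP in the gas phase raises the barrier, counted from the separated molecules, by 13.4 kcal/mol. What if the low modes are handled differently? Then I find a barrier of 8.1 kcal/mol in free energy (low modes after Grimme, 1 atm) above the separated molecules at ωB97M-V/def2-TZVP//B3LYP-D3(BJ)/def2-SVP in the gas phase.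

Now the level of theory, same geometries throughout. Side by side, keeping the structures of the saddle point and of the minima on both sides as B3LYP-D3(BJ)/def2-SVP gave them, the barrier in electronic energy above the separated molecules in the gas phase is -8.0 kcal/mol at B3LYP-D3(BJ)/def2-SVP, -6.5 kcal/mol at M06-2X/6-311+G(d,p), -3.6 kcal/mol at ωB97X-D/def2-TZVP and -5.6 kcal/mol at ωB97M-V/def2-TZVP. Against the level of the geometry, set against B3LYP-D3(BJ)/def2-SVP, M06-2X/6-311+G(d,p)//B3LYP-D3(BJ)/def2-SVP raises the barrier, counted from the separated molecules, by 1.5 kcal/mol, both in electronic energy in the gas phase. Likewise, set against B3LYP-D3(BJ)/def2-SVP, ωB97X-D/def2-TZVP//B3LYP-D3(BJ)/def2-SVP raises the barrier, counted from the separated molecules, by 4.5 kcal/mol, both in electronic energy in the gas phase.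

The medium is left. For acetonitrile, going from the gas phase to the SMD (solvation model based on density) continuum model of acetonitrile at B3LYP-D3(BJ)/def2-SVP, in electronic energy, lowers the barrier, counted from the separated molecules, by 2.0 kcal/mol. For toluene, going from the gas phase to the SMD (solvation model based on density) continuum model of toluene at B3LYP-D3(BJ)/def2-SVP, in electronic energy, moves the barrier, counted from the separated molecules, by 0.9 kcal/mol, which counts as about the same.

One setting remains, the standard state. With it changed, the harmonic free energy stands as a barrier of 5.9 kcal/mol in free energy (harmonic, 1 M) above the separated molecules at ωB97M-V/def2-TZVP//B3LYP-D3(BJ)/def2-SVP in the gas phase.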